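`O=[C:10]1[O:2][C@H:9]2[CH:7]=[CH:5][C@:6]1(Cl)[C:4](C1CC1)=[CH:3]2>>O=[C:10]=[O:2].Cl[c:6]1[cH:5][cH:7][cH:9][cH:3][c:4]1C1CC1`

`CC(C)(C)[C:4]1=[CH:3][C@@H:9]2[O:2][C:10](=O)[C@@:6]1(Cl)[CH:5]=[CH:7]2>>O=[C:10]=[O:2].CC(C)(C)[c:4]1[c:6](Cl)[cH:5][cH:7][cH:9][cH:3]1`

The pair shown is made of two reactions of a single class: each time, from left to right as drawn, a retro-Diels-Alder loss of carbon dioxide from the bicyclic adduct of a 2-pyrone and an alkyne.

One group separates the two reactants: C4 carries a cyclopropyl ring in the cyclopropyl member and a tert-butyl group in the tert-butyl member. On the left-hand side of each reaction stands one bicyclic molecule: a six-membered carbon ring of C3, C4, C6, C5, C7 and C9, spanned by a bridge that runs from C6 through the carbonyl carbon C10 and O2 to C9, with chlorine on C6 and double bonds at C4-C3 and C5-C7. On the right-hand side stand two molecules: carbon dioxide, which holds C10, O2 and the carbonyl oxygen, and a benzene ring of the same six carbons, with chlorine on C6. In both members, C6-C10 and C9-O2 are gone, and no two atoms unbonded on the left are bonded on the right. O2-C10 rises to a double bond. C6-C5, C6-C4, C7-C9 and C9-C3, single on the left, gain double-bond character as bonds of the benzene ring; C5-C7 and C4-C3 are bonds of that ring too. The varied group sits on C4 on both sides. C4 stands next to C6, one end of C6-C10, and C3 lies between C4 and C9, one end of C9-O2. On the right-hand side the group stands next to the chlorine-bearing C6.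

Structures are not part of the comparison: reactants and products are those optimised at B3LYP-D3(BJ)/def2-SVP for both levels; for both members the reaction energy is taken between the separate, relaxed molecules of the two sides, right-hand side less left-hand side; the reaction energies compared are electronic ones, for the gas phase; reaction energies are ranked with their signs, the more negative being the lower, and not ranked at 1.0 kcal/mol or less apart.

At B3LYP-D3(BJ)/def2-SVP the reaction energy of the cyclopropyl member is -50.3 kcal/mol and that of the tert-butyl member -49.1 kcal/mol: a difference of 1.2 kcal/mol, and the cyclopropyl member lies lower.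

At ωB97M-V/def2-TZVP the cyclopropyl member shows a reaction energy of -46.4 kcal/mol, the tert-butyl member one of -45.1 kcal/mol, so that the cyclopropyl member lies 1.3 kcal/mol lower.

The difference, the tert-butyl member's reaction energy less the cyclopropyl member's, is itself a reaction energy: that of a formal exchange, the tert-butyl member's reaction run forwards and the cyclopropyl member's run backwards.

As the level changes, the cyclopropyl member's reaction energy shifts by +3.9 kcal/mol, the tert-butyl member's by +4.0 kcal/mol: the difference goes from +1.2 kcal/mol to +1.3 kcal/mol, a change of 0.1 kcal/mol.

The count for this class covers 329 pairs built from 247 reactions: 0.3 kcal/mol is the median size of a difference's change, 3.7 kcal/mol that of a reaction energy's shift; in eight pairs out of ten the change is 0.6 kcal/mol or less; 250 pairs can be ranked at B3LYP-D3(BJ)/def2-SVP, and at ωB97M-V/def2-TZVP the ranking is unchanged in 230, reversed in none and lost, as too close, in 20; this pair was itself counted for the class.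

On a further pair from this class, carry the difference at B3LYP-D3(BJ)/def2-SVP over unchanged; eight times out of ten the difference at ωB97M-V/def2-TZVP lies within 0.6 kcal/mol of that; the ranking is kept in 230 of 250 ranked pairs; a difference changes by 0.3 kcal/mol in the median, a reaction energy on its own shifts by 3.7 kcal/mol: at least twice as much; the accuracy of either level is not what these counts test.

The rule, applied to this pair, misses by 0.1 kcal/mol, within the 0.6 kcal/mol allowed; and the cyclopropyl member keeps the lower reaction energy from B3LYP-D3(BJ)/def2-SVP to ωB97M-V/def2-TZVP.

How often such an estimate holds was counted on some computed cases of the class; for further cases it may hold less often.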